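`COC[C:6](=[O:5])[C@H:1](C)[Si:4](C)(C)C`

Two groups flank the carbonyl carbon C6 of `COC[C:6](=[O:5])[C@H:1](C)[Si:4](C)(C)C`: a methoxymethyl group and the neighbouring carbon C1. C1 carries a hydrogen, a methyl group and the trimethylsilyl group, whose silicon is Si4, and it is a stereocentre as drawn. O5 is the carbonyl oxygen, so silicon and oxygen sit on adjacent carbons.

This one molecule can go two ways. One is `COC[C:6](=[O:5])[C@H:1](C)[Si:4](C)(C)C>>COC/[C:6]([O:5][Si:4](C)(C)C)=[CH:1]\C`, which leads to the E-alkene. The other is `COC[C:6](=[O:5])[C@H:1](C)[Si:4](C)(C)C>>COC/[C:6]([O:5][Si:4](C)(C)C)=[CH:1]/C`, which leads to the Z-alkene. Both paths change the same bonds: Si4-O5 forms and Si4-C1 breaks, while C1-C6 rises to a double bond and C6-O5 drops to a single bond. The trimethylsilyl group thus moves from carbon to oxygen, and O5 ends as a silyloxy oxygen on C6. The ether oxygen, the methyl on C1 and the three methyls on silicon keep their bonds throughout. Only the name of the alkene separates the paths. In the E-alkene the methyl on C1 stands cis to the methoxymethyl group on C6, and in the Z-alkene it stands cis to O5.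

What could tell the two apart before any energy is known? The forecaster pictured silicon bridging C1 and O5 at the transition state and lifted out of the plane of the forming double bond. The forecaster reasoned that the methoxymethyl group would lie near that plane and press on a methyl cis to it. It reasoned that a methyl cis to oxygen would meet only a small in-plane neighbour. It also thought that the ether oxygen could turn toward the electrophilic silicon, and it reasoned that this turn would come more readily where the C1 methyl left the opposite face open. The forecaster expected that the Z-alkene path would have the lower barrier, and it judged that a definite gap would part the two paths.

Unless something else is named, an energy here is an electronic energy at ωB97M-V/def2-TZVP on geometries from B3LYP-D3(BJ)/def2-SVP in the gas phase, and a barrier is counted from the reactant at its lowest located minimum. For the order of the two paths, the blind forecast that the Z-alkene path would have the lower barrier does not hold: the barrier in electronic energy above the reactant at its lowest located minimum at ωB97M-V/def2-TZVP//B3LYP-D3(BJ)/def2-SVP in the gas phase on the Z-alkene path, 34.3 kcal/mol, is higher than that on the E-alkene path, 30.1 kcal/mol. The blind forecast of 1.5 kcal/mol for the gap by which the Z-alkene path would lie below the other, both barriers taken in electronic energy above the reactant at its lowest located minimum at ωB97M-V/def2-TZVP//B3LYP-D3(BJ)/def2-SVP in the gas phase, came out 5.7 kcal/mol too large.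

What remains is the plain comparison between the two computed paths. The E-alkene path is favoured over the Z-alkene path, of the paths computed. The barrier in electronic energy above the reactant at its lowest located minimum at ωB97M-V/def2-TZVP//B3LYP-D3(BJ)/def2-SVP in the gas phase of the E-alkene path lies 4.2 kcal/mol below that of the Z-alkene path.

Next come the transition states themselves, and the question of how far each bond has travelled there. Bond orders are Wiberg bond orders in the IAO basis, at B3LYP-D3(BJ)/def2-SVP. The transition state is central in both paths. Two bonds are made or broken outright in this step, and they are the ones to compare across the paths. The two paths are about the same in the mean share of their change in bond order that the two forming and breaking bonds have made, the share of its change in bond order that Si4-O5 has made and the share of its change in bond order that Si4-C1 has made, all at the transition state. One measure does separate the two transition states: the synchronicity at the E-alkene transition state, 0.95, is larger than that at the Z-alkene transition state, 0.89.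

How do the two alkenes stand against the reactant? The reaction energy in electronic energy between the separate, relaxed molecules of the two sides at ωB97M-V/def2-TZVP//B3LYP-D3(BJ)/def2-SVP in the gas phase on the E-alkene path, -10.3 kcal/mol, is higher than that on the Z-alkene path, -12.6 kcal/mol.

One further reading of the two barriers comes from the level that supplied the geometries. The barrier in electronic energy above the reactant at its lowest located minimum at B3LYP-D3(BJ)/def2-SVP in the gas phase on the Z-alkene path, 38.4 kcal/mol, is higher than that on the E-alkene path, 33.5 kcal/mol.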